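Let us put the step on the board: `C1/C(C(C)=CC(=O)C=1C(C)C)=C(\c1ccccc1C(=O)O)c1cc(C(C)C)c([c:9]c1C)OC[CH:2]=[CH2:7]>>O=C1C=C(C)/C(C=C1C(C)C)=C(/c1ccccc1C(=O)O)c1cc(C(C)C)c2[c:9]([CH2:7][CH:2]CO2)c1C`. We begin on the left, around C9, the ring carbon that bears the unpaired electron and carries no hydrogen. One ring neighbour of C9 bears a methyl group. The other ring neighbour bears the allyloxy group, and the next ring carbon along carries an isopropyl group. Out from the oxygen we meet a methylene group, then C2, then the terminal carbon C7, and C2 and C7 are joined by a double bond. The other substituents of this ring, the carbon framework with the ketone and the ring with the carboxylic acid, are drawn the same on both sides. The change drawn is a closure of a six-membered ring by an aryl radical at an allyl group. Comparing the two drawings, C7-C9 forms and C7-C2 turns into a single bond. The unpaired electron is drawn on C2 in the product, and the product holds a new six-membered ring that contains the oxygen.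

Now we have some open questions. How far apart are C7 and C9 at the saddle? How long is C7-C2 in that same structure? The computation gives C7-C9 of length 2.34 Å at the saddle, alongside C7-C2 at 1.34 Å at the transition state. Beside these we write C7-C2 at 1.32 Å at the reactant end of the path. On the right of the board we write C7-C2 at 1.48 Å at the path's product end, and with it C7-C9 at 1.51 Å in the path's last minimum.

What remains is the energy, so we ask how high the barrier is. For the energies, the zero is the minimum on the reactant side, in gas-phase electronic energy. The source of the geometries and energies is a neural network potential, OrbMol v2. For this step we find a barrier that comes to 7.6 kcal/mol. And what is the energy balance of the whole step? The calculation shows a reaction energy that comes to -37.4 kcal/mol from start to end of the path. The barrier rests on a single starting conformer. The potential imitates ωB97M-V with def2-TZVPD.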